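Which groups sit on the reacting atoms in `COC(=O)[C:10]1=[C:7](c2ccccc2F)[N:2](C)[C:6](=[O:5])[C:4]1=[O:1]>>COC(=O)[C:10](/[C:7](c1ccccc1F)=[N:2]/C)=[C:4]=[O:1].[C-:6]#[O+:5]`? N2 carries a methyl group. C7 carries a phenyl ring with a fluorine ortho to the bond to C7, and C10 carries a methyl ester group. C6 is an amide carbonyl carbon, doubly bonded to O5 and singly bonded to N2. C4 is a ketone carbonyl carbon, doubly bonded to O1 and singly bonded to C10. C6 and C4 are bonded to each other.

What is the ring in the reactant? The structure `COC(=O)[C:10]1=[C:7](c2ccccc2F)[N:2](C)[C:6](=[O:5])[C:4]1=[O:1]` holds a five-membered ring of N2, C6, C4, C10 and C7, with a double bond between C10 and C7.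

As drawn, from left to right, this step is a loss of carbon monoxide from a pyrrole-2,3-dione to an imidoylketene.

Which bonds to C6 are lost? N2-C6 breaks and C6-C4 breaks. The ring is open in the organic product, and C6 and O5 leave as `[C-:6]#[O+:5]`. C6-O5 rises to a triple bond, drawn with a formal negative charge on C6 and a formal positive charge on O5.

What becomes of the remaining atoms? In `C/[N:2]=[C:7](/[C:10](=[C:4]=[O:1])C(=O)OC)c1ccccc1F`, N2-C7 rises to a double bond, which makes an imine with the methyl group on N2 and the fluorinated phenyl ring on C7. C10-C7 drops to a single bond. C4-C10 rises to a double bond, and C4 now carries two double bonds, one to C10 and one to O1, as the ketene unit.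

The zero of every barrier is the reactant at its lowest located minimum; barriers are told in electronic energy, at B3LYP-D3(BJ)/def2-SVP; a solvent model enters by single points alone, on the geometries optimised in the gas phase.

For this step the calculation gives a barrier of 51.5 kcal/mol in a conductor-like polarizable continuum model of acetonitrile and of 53.1 kcal/mol in the SMD (solvation model based on density) continuum model of acetonitrile, and the shift is +1.6 kcal/mol.

Taking the 245 counted steps of the class together, eight of ten shifts lie from +1.3 kcal/mol to +1.9 kcal/mol, around a median of +1.6 kcal/mol; this step, itself counted, lies within that span.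

As for a further step of this class, add 1.6 kcal/mol to the value in the conductor-like model of acetonitrile, and the result estimates that step's barrier in the SMD model of acetonitrile; that estimate has a margin of 0.3 kcal/mol (so far does the span reach from its median); the margin speaks of the shift alone and leaves open whether either model is right.

Put to this step, the rule gives 51.5 kcal/mol plus 1.6 kcal/mol, or 53.1 kcal/mol: to the tenth the barrier computed in the SMD model of acetonitrile; had nothing been added, 1.6 kcal/mol would lie between the two.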